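In `CC(C)(C)C=[C:4]=[O:9].CO[C:7](C)=[C:6]=O>>CO[C@@:7]1(C)/[C:4](=C/C(C)(C)C)[O:9][C:6]1=O`, C7 carries a methoxy group and a methyl group and is doubly bonded to C6, the carbonyl carbon of its ketene, while C4 is doubly bonded to O9 and to a carbon bearing a tert-butyl group. As drawn, from left to right, this step is a [2+2] cycloaddition of two ketenes to a 4-alkylidene beta-lactone (the diketene type). The product has a four-membered lactone ring with an exocyclic alkylidene group. C7-C4 forms and C6-O9 forms, while C7-C6 drops to a single bond and C4-O9 drops to a single bond.

The forecaster reasoned that the methoxy group on C7 should make that carbon a stronger nucleophile toward C4 and so should lower the barrier, but that premise is probably mistaken: methoxy pushes pi density to the far carbon, C6, and C7 owes its nucleophilicity to its ketene's carbonyl oxygen. The groups on C7 and the tert-butyl arm near C4 were expected to hinder the approach and push the barrier back up. The forecaster concluded that the two influences would roughly cancel. The forecaster argued that exchanging two cumulated pi systems for two new sigma bonds should be strongly favourable. It reasoned that the four-membered ring would take back part of that gain. A clearly downhill step was expected.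

Barriers are counted from the separated molecules; unless something else is named they are given in electronic energy, in the gas phase, at ωB97M-V/def2-TZVP//B3LYP-D3(BJ)/def2-SVP. The calculation arrives at a 19.8 kcal/mol barrier in electronic energy above the separated molecules at ωB97M-V/def2-TZVP//B3LYP-D3(BJ)/def2-SVP in the gas phase. Concerning the climb, the blind forecast of 24.0 kcal/mol for the barrier in electronic energy above the separated molecules at ωB97M-V/def2-TZVP//B3LYP-D3(BJ)/def2-SVP in the gas phase lies 4.2 kcal/mol over the calculated value. For the overall step the calculation has a reaction energy in electronic energy between the separate, relaxed molecules of the two sides at ωB97M-V/def2-TZVP//B3LYP-D3(BJ)/def2-SVP in the gas phase that comes to -40.5 kcal/mol. The blind forecast of -22.0 kcal/mol for the reaction energy in electronic energy between the separate, relaxed molecules of the two sides at ωB97M-V/def2-TZVP//B3LYP-D3(BJ)/def2-SVP in the gas phase lies 18.5 kcal/mol over the calculated value.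

One saddle point, then, carries several barriers, each tied to the level named beside it. On the geometries optimised at B3LYP-D3(BJ)/def2-SVP, the saddle point's and those of the minima on both sides, the barrier in electronic energy above the separated molecules in the gas phase comes to 17.2 kcal/mol at B3LYP-D3(BJ)/def2-SVP, 14.4 kcal/mol at PBE0-D3(BJ)/def2-SVP, 20.9 kcal/mol at ωB97X-D/6-311+G(d,p) and 19.8 kcal/mol at ωB97M-V/def2-TZVP. Two shifts are counted from the level that produced the geometries. In electronic energy in the gas phase, the change from B3LYP-D3(BJ)/def2-SVP to PBE0-D3(BJ)/def2-SVP//B3LYP-D3(BJ)/def2-SVP lowers the barrier, counted from the separated molecules, by 2.8 kcal/mol. In electronic energy in the gas phase, the change from B3LYP-D3(BJ)/def2-SVP to ωB97X-D/6-311+G(d,p)//B3LYP-D3(BJ)/def2-SVP raises the barrier, counted from the separated molecules, by 3.7 kcal/mol.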